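Start with what the forecaster could see, and what it could not. It had the structures and the list of bonds that change, and it had not one number from the calculation. You are in the same seat now. Look at the step as drawn: `COC(=O)c1ccc([C@:9]2(C(F)(F)F)[CH2:4][C:5](=O)[O:6]2)cc1>>COC(=O)c1ccc([C:9](C(F)(F)F)=[O:6])cc1.O=[C:5]=[CH2:4]`.

As drawn, from left to right, this step is a [2+2] cycloreversion of a beta-lactone to a ketene and a carbonyl compound.

What can you read off the drawing? The reactant holds a four-membered lactone ring. C9 carries the trifluoromethyl group and an aryl ring with an ester group in the para position. C4 is the ring methylene, and C5 is the carbonyl carbon of the lactone. Which bonds go? C4-C9 breaks and O6-C5 breaks, and these two lie opposite each other in the ring. C4-C5 rises to a double bond in the ketene, and C9-O6 rises to a double bond in the ketone.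

What should such a step cost? The forecaster reasoned that breaking C4-C9 with the electron pair staying on C4 would leave C9 electron-poor. It expected the aryl ring to take up some of that demand, even with the ester group in the para position. It expected the trifluoromethyl group on C9 to resist positive character there and to leave the product ketone electron-poor and destabilized. The forecaster thought the ketene a high-energy product too. The forecaster concluded that the reaction should be endergonic. It argued that the trifluoromethyl group would push the barrier up. It reasoned that the aryl group and the entropy gained on fragmentation would pull the barrier down. From these it inferred one figure for the barrier. The forecaster pictured each of the two breaking ring bonds stretched to a length of its own at the transition state. The forecaster reasoned that an endergonic step should have a transition state resembling the products, and that this transition state should be late.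

Now to the calculation. Energies are given in free energy (harmonic, 1 M) at B3LYP-D3(BJ)/def2-TZVP//B3LYP-D3(BJ)/def2-SVP in the gas phase, unless something else is named, and a barrier is counted from the minimum at the reactant end of the path.

How high is the climb? The calculation gives a barrier of 47.0 kcal/mol in free energy (harmonic, 1 M) above the minimum at the reactant end of the path at B3LYP-D3(BJ)/def2-TZVP//B3LYP-D3(BJ)/def2-SVP in the gas phase. The blind forecast of 48.0 kcal/mol for the barrier in free energy (harmonic, 1 M) above the minimum at the reactant end of the path at B3LYP-D3(BJ)/def2-TZVP//B3LYP-D3(BJ)/def2-SVP in the gas phase lies 1.0 kcal/mol over the calculated value and counts as a hit.

What happens to the ring on the way up? Start with the carbon-carbon ring bond, where the optimised reactant has a C4-C9 distance of 1.55 Å at the reactant end of the path. Then comes the saddle point, with a C4-C9 distance of 2.19 Å at the transition state. On this distance, the forecast of 2.15 Å for C4-C9 is 0.04 Å shorter than the calculated value and counts as a hit.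

The carbon-oxygen ring bond enters with an O6-C5 distance of 1.38 Å at the reactant end of the path, and the transition state has an O6-C5 distance of 1.85 Å at the transition state. The forecast of 1.85 Å for O6-C5 is exactly the calculated value and counts as a hit.

Now a convention for what comes next. The charges are IAO charges and the bond orders are of Wiberg's kind, in the IAO basis, at B3LYP-D3(BJ)/def2-SVP.

How far have the bonds come at the saddle point? The two breaking bonds stand at C4-C9 with a bond order of 0.36 at the transition state and O6-C5 with a bond order of 0.39. Inside the two departing fragments, you find C4-C5 with a bond order of 1.34 and C9-O6 with a bond order of 1.33. C4-C9 has covered 63% of the way to its product bond order, and O6-C5 has covered 62% of the way to its product bond order. At the transition state, C4-C9 and O6-C5 are about equally far along. The step has a synchronicity of 0.99 at the transition state, and the path has a single stage. The two breaking bonds have made 63% of their change in bond order on average at the transition state.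

And the look of the transition state? The blind forecast that the transition state would be late holds: this is a late transition state. For steps of this kind the more reliable ωB97M-V/def2-TZVP puts the barrier about 9 kcal/mol higher than B3LYP-D3(BJ)/def2-TZVP does.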